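On seeing the structures, the forecaster thought of an intramolecular shift of a saturated carbon from one terminus of a three-carbon unit to the other. The reactant `C[C:4]1(C)O[CH:8]=[C:5](O)[C:7]1=O` is a five-membered ring. In it C4 bears two methyl groups and the ring oxygen, and that same oxygen is also bonded to C8. In the product `C[C:4]1(C)O[C@H:8]1[C:5](O)=[C:7]=O` the oxygen still holds both C4 and C8, now inside a three-membered ring. Between the two drawings C4-C8 forms and C4-C7 breaks. The reacting atoms C4, C7, C5 and C8 make up a ring of four atoms at the transition state.

The forecaster reasoned that the reactant profits from the conjugation of its enol with its ketone and from an unstressed five-membered ring. It reasoned that the product gives this up for a three-membered ring and a ketene, which it judged a poorer way to hold the same atoms. The forecaster pictured C4 as partly bonded to C7 and to C8 at once, with sharp angles forced at the oxygen. In the forecaster's view the oxygen tether would keep the migrating carbon from inverting, so that the shift would be awkward in orbital terms as well. From these reasons the barrier was expected to be large. The forecaster argued that a product standing above the reactant should give a transition state that looks like the product. The breaking bond was therefore expected to be strongly stretched, and the new bond was expected to be already developed and the shorter of the two.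

The geometry of the saddle point comes next. The calculation gives C4-C8 at 1.88 Å and C4-C7 at 2.28 Å at the transition state. For the bond orders a convention is needed: the bond orders are of Wiberg's kind, in the IAO basis and the charges are IAO charges, at B3LYP-D3(BJ)/def2-SVP on the data set's geometries. On this scale the calculation gives C4-C8 with a bond order of 0.48 at the transition state and C4-C7 with a bond order of 0.23. The two bonds inside the three-carbon unit appear as C7-C5 with a bond order of 1.45 and C5-C8 with a bond order of 1.17. On how far the change has come: the two forming and breaking bonds have made 64% of their change in bond order on average.

The energies need a convention of their own: the level is B3LYP-D3/TZVP in the gas phase and the energies are given in electronic energy, unless something else is named; a barrier is counted from the reactant as the data set optimised it on its own. The energies are the RGD1 data set's own, at B3LYP-D3/TZVP; the set assigned the saddle point to this reaction with a trained classifier and reports no path followed from it at a DFT level; bond orders and charges are ours, at B3LYP-D3(BJ)/def2-SVP on the data set's geometries. For the climb the calculation gives an 85.1 kcal/mol barrier in electronic energy at B3LYP-D3/TZVP in the gas phase (above the reactant as the data set optimised it on its own). For the balance of the two sides it gives a reaction energy of 44.7 kcal/mol in electronic energy at B3LYP-D3/TZVP in the gas phase (between the molecules of the two sides, each as the data set optimised it on its own). For the way back the calculation gives a reverse barrier of 40.4 kcal/mol in electronic energy at B3LYP-D3/TZVP in the gas phase (above the product as the data set optimised it on its own).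

The verdicts are taken item by item. On the height of the climb: the blind forecast of 52.0 kcal/mol for the barrier in electronic energy at B3LYP-D3/TZVP in the gas phase (above the reactant as the data set optimised it on its own) came out 33.1 kcal/mol too low. On the forming bond: the blind forecast of 2.05 Å for C4-C8 at the transition state came out 0.17 Å too long. On the breaking bond: the forecast of 2.20 Å for C4-C7 came out 0.08 Å too short, which counts as a hit. On the look of the saddle point: the blind forecast that the transition state would be late holds: this is a late transition state.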